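`C[N+:3](=[CH2:5])[C-:1](c1ccco1)[CH:9]=[C:7](C)[CH3:10]>>C[N:3]([CH3:5])/[C:1](c1ccco1)=[CH:9]\[C:7](C)=[CH2:10]`

`CC[C-:1]([N+:3](C)=[CH2:5])[CH:9]=[C:7](C)[CH3:10]>>CC/[C:1]([N:3](C)[CH3:5])=[CH:9]/[C:7](C)=[CH2:10]`

The two reactions drawn here belong to one class: read from left to right, each is a [1,6] shift of hydrogen from a methyl group, cis to the dipole on the far carbon of the vinyl group, to the methylene end of a vinyl azomethine ylide, giving an N-methyl-1-aminodiene.

The single change between the two structures is the group on C1: a 2-furyl group in the 2-furyl member, an ethyl group in the ethyl member. Everything else is drawn alike. Each reactant is a vinyl azomethine ylide, with the formal positive charge on N3 and the formal negative charge on C1. N3 carries a methyl group, the methylene carbon C5 and C1. C1 also carries the vinyl carbon C9, which is double-bonded to C7, and C7 bears two methyl groups, one of them C10. In both members H10-C5 forms and H10-C10 breaks. In the same step N3-C5 drops to a single bond, C10-C7 rises to a double bond, C7-C9 drops to a single bond and C9-C1 rises to a double bond. The varied group stands on an atom that is part of neither H10-C5 nor H10-C10: C1 is next to N3, the neighbour of C5. Each product is a neutral aminodiene: N3 carries two methyl groups and C1, the diene runs through C1, C9, C7 and C10, and C1 keeps its group.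

One set of geometries, from the gas phase, serves both media; all barriers here are electronic energies from one level, B3LYP-D3(BJ)/def2-SVP; a gap is called only where it is larger than 1.0 kcal/mol; either member's barrier starts from the reactant at its lowest located minimum.

In the gas phase the calculation gives 7.3 kcal/mol for the 2-furyl member and 5.7 kcal/mol for the ethyl member: the ethyl member has the lower barrier, by 1.6 kcal/mol.

In a conductor-like polarizable continuum model of acetonitrile, the 2-furyl member has a barrier of 7.6 kcal/mol and the ethyl member one of 5.2 kcal/mol: the two lie 2.4 kcal/mol apart, and the ethyl member has the lower barrier.

Going from the gas phase to the conductor-like model of acetonitrile, the barrier of the 2-furyl member moves by +0.3 kcal/mol, that of the ethyl member by -0.5 kcal/mol; the ethyl member's barrier less the 2-furyl member's makes a gap of -1.6 kcal/mol before the change and of -2.4 kcal/mol after, a move of 0.8 kcal/mol.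

Among 41 counted pairs that 49 reactions of the class form, a barrier's move has a median size of 0.4 kcal/mol, a gap's move one of 0.3 kcal/mol, and eight of ten gaps move by no more than 0.5 kcal/mol; 23 of the pairs have a gap that is called in the gas phase: in the conductor-like model of acetonitrile the order is kept in 22 of these, turned round in none and too close to call in 1; this pair is among those counted.

For a further pair of this class, the gap in the gas phase stands for the gap in the conductor-like model of acetonitrile, give or take 0.5 kcal/mol in eight cases of ten; against a gap's 0.3 kcal/mol, a barrier's own median move is 0.4 kcal/mol: more, but not twice as much; how true the continuum model is lies outside these numbers.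

With 0.8 kcal/mol, the move of this pair's gap lies beyond the allowance of 0.5 kcal/mol; the order of the two holds, with the ethyl member the lower in the gas phase as in the conductor-like model of acetonitrile.

How often such an estimate holds was counted on some computed cases of the class; for further cases it may hold less often.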